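`CC[C:2]#[N+:7][N-:3]C.CN(C)[C:4]#[N:9]`

An ethyl group sits on C2 and a methyl group on N3 in the reaction as drawn, `CC[C:2]#[N+:7][N-:3]C.CN(C)[C:4]#[N:9]>>CC[c:2]1[n:7][n:3](C)[c:4](N(C)C)[n:9]1`, and a dimethylamino group sits on C4.

As drawn, from left to right, this step is a 1,3-dipolar cycloaddition of a nitrile imine to a nitrile.

In the nitrile imine `CC[C:2]#[N+:7][N-:3]C`, N7 stands between C2 and N3, with a triple bond to C2 and a single bond to N3; N7 holds the positive formal charge and N3 the negative one. In the nitrile `CN(C)[C:4]#[N:9]`, C4 has a triple bond to N9, the terminal atom, which bears no substituent. Two bonds form: C2-N9 joins the carbon end of the nitrile imine to the nitrile nitrogen, and N3-C4 joins its nitrogen end to the nitrile carbon. C2-N7 and N9-C4, each a triple bond as drawn, each drop to a double bond in the Kekulé form of the product. In the product `CC[c:2]1[n:7][n:3](C)[c:4](N(C)C)[n:9]1`, C2, N7, N3, C4 and N9 make up a new five-membered ring with no formal charges; C2 bears the ethyl group beside its new bond to N9, and N3 bears the methyl group beside its new bond to C4.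

In this class two molecules meet at the saddle point; level, geometries and harmonic frequencies: B3LYP-D3(BJ)/def2-SVP, gas phase; both barriers count from the separated molecules. The zero-point energy is the vibrational energy left at absolute zero; the saddle point's share less the starting point's is added to the electronic barrier. This step's barrier: 2.2 kcal/mol in electronic energy, 3.2 kcal/mol with zero-point energy; the correction is +1.0 kcal/mol. 39 of this class's steps give a median correction of +0.8 kcal/mol; their middle four fifths span +0.5 kcal/mol to +1.3 kcal/mol; the step told here lies inside that range. With only the electronic barrier of a further step in hand: add 0.8 kcal/mol, keep 0.5 kcal/mol as margin; at least four of five counted steps lay inside. Applied here the rule yields 3.0 kcal/mol, the calculation 3.2 kcal/mol; that leaves 0.2 kcal/mol, which is inside the margin.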